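Bonds to track in `[H]/N=[C:7](/C)[N:3](N)[C@H:6](N)[OH:9]>>N/[N:3]=[CH:6]/N.[H]/N=[C:7](/C)[OH:9]`: C7-O9 forms, N3-C7 breaks, C6-O9 breaks, and C6-N3 rises to a double bond. That makes one bond formed and two broken, plus the one that changes order.

Reading the reactant off the drawing: C7 carries the methyl group, a doubly bonded nitrogen with its hydrogen, and N3. N3 has three neighbours: C7, C6 and an amino nitrogen. C6 carries one hydrogen, an amino group and O9, and O9 has its own hydrogen. C6 is drawn as a stereocentre in the reactant, and the drawn products have none.

O9 moves from C6 to C7, and N3 parts from C7 and stays on C6. Two fragments come out. `N/[N:3]=[CH:6]/N` keeps C6 and N3, joined by the double bond, with the amino group on C6 and the amino nitrogen on N3. `[H]/N=[C:7](/C)[OH:9]` keeps C7 with its methyl group and its doubly bonded nitrogen, and now carries O9 with its hydrogen.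

The amino groups, the methyl group and the doubly bonded nitrogen on C7 stay off the list of changing bonds. The atoms that matter are C6, N3, C7 and O9, and at the transition state the reacting atoms form a ring of four atoms.

Conventions for these notes: unless something else is named, an energy here is an electronic energy at B3LYP-D3(BJ)/def2-SVP in the gas phase, and a barrier is counted from the minimum at the reactant end of the path. Bond orders are Wiberg bond orders in the IAO basis.

Atoms to watch on the path: O9, C7, C6 and N3. 1% into the stretch of the path in which the bonds change, the electronic energy at B3LYP-D3(BJ)/def2-SVP in the gas phase stands at 24.1 kcal/mol above the minimum at the reactant end of the path; C7-O9 is 2.31 Å long (bond order 0.02), N3-C7 is 1.48 Å long (0.97), C6-O9 is 1.46 Å long (0.90).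

Where does the transition state lie in this stretch? The transition state comes at 52% of the stretch of the path in which the bonds change, and judged by how far the bond changes have come, the transition state is central.

How high does the path go there? The calculation gives a 71.3 kcal/mol barrier in electronic energy above the minimum at the reactant end of the path at B3LYP-D3(BJ)/def2-SVP in the gas phase, beside a 74.0 kcal/mol barrier in electronic energy above the minimum at the reactant end of the path at ωB97M-V/def2-TZVP//B3LYP-D3(BJ)/def2-SVP in the gas phase. The path has a single stage.

Back to C7-O9 and the two bonds that break. 74% into the stretch of the path in which the bonds change, the electronic energy at B3LYP-D3(BJ)/def2-SVP in the gas phase stands at 55.2 kcal/mol above the minimum at the reactant end of the path; C7-O9 is 1.65 Å long (bond order 0.75), N3-C7 is 2.08 Å long (0.19), C6-O9 is 2.15 Å long (0.09). At 74% of that stretch the path is not yet at its end: the energy there lies 60.0 kcal/mol above the minimum at the product end of the path. The step has a -4.8 kcal/mol reaction energy in electronic energy between the minima at the two ends of the path at B3LYP-D3(BJ)/def2-SVP in the gas phase.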